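`[CH:2]#[N+:1][O-:6].CC(=O)/[CH:7]=[CH:3]/C(F)(F)F`

Question: which atoms join in the step below, what stands on each side of it, and how far does its computed result depend on the method of calculation?

Answer: C3 carries a trifluoromethyl group and C7 an acetyl group, these two carbons being the ends of the alkene double bond, while C2 carries one hydrogen and is bonded to N1: `[CH:2]#[N+:1][O-:6].CC(=O)/[CH:7]=[CH:3]/C(F)(F)F>>CC(=O)[C@@H:7]1[CH:2]=[N:1][O:6][C@H:3]1C(F)(F)F`. The step drawn here, read from left to right, is a 1,3-dipolar cycloaddition of a nitrile oxide to an alkene.

The nitrile oxide `[CH:2]#[N+:1][O-:6]` is a chain of three heavy atoms, with a triple bond C2-N1, a positive formal charge on N1 and a negative formal charge on O6. The alkene `CC(=O)/[CH:7]=[CH:3]/C(F)(F)F` has C7-C3 as its double bond, with the acetyl and trifluoromethyl groups drawn trans across it. The product `CC(=O)[C@@H:7]1[CH:2]=[N:1][O:6][C@H:3]1C(F)(F)F` is a five-membered ring of C7, C2, N1, O6 and C3, and it bears no formal charges. Two bonds form: C2-C7 joins the nitrile oxide carbon to the carbon bearing the acetyl group, and O6-C3 joins the oxygen to the carbon bearing the trifluoromethyl group. No pair of bonded atoms comes apart. C7-C3 drops to a single bond, and C2-N1 is a double bond on the product side. C7 and C3 each bear one hydrogen, and the product is drawn with a defined configuration at both.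

The comparison is of electronic energies in the gas phase; reaction energies are differences between the separate, relaxed molecules of the two sides; the two levels differ in how the energy is computed, not in the structures: the geometries are those of B3LYP-D3(BJ)/def2-SVP. The reaction energy of this step is -41.6 kcal/mol at B3LYP-D3(BJ)/def2-SVP, -48.0 kcal/mol at ωB97M-V/def2-TZVP; the shift is -6.4 kcal/mol. Over 1,539 counted steps of this class, the median shift is -7.2 kcal/mol and eight of ten fall between -9.6 kcal/mol and -5.8 kcal/mol; this step, one of those counted, lies inside that span. For a further step in this class, take 7.2 kcal/mol off the value at B3LYP-D3(BJ)/def2-SVP, and the result estimates that step's reaction energy at ωB97M-V/def2-TZVP; 2.4 kcal/mol is the margin (how far that span reaches from its median); the margin tells how well the one level can stand in for the other in this class, not how accurate either is. On this step: -41.6 kcal/mol less 7.2 kcal/mol gives -48.8 kcal/mol, where ωB97M-V/def2-TZVP gives -48.0 kcal/mol; the two values lie 0.8 kcal/mol apart, inside the margin.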